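Trust nothing that the drawing does not show, and start with the drawing itself: `C1CC1[N+:4](=[CH2:8])[O-:7].C[C:5](CO)=[CH2:1]>>C[C@@:5]1(CO)[O:7][N:4](C2CC2)[CH2:8][CH2:1]1`.

On the left, `[CH2:8]=[N+:4]([O-:7])C1CC1` has three things on N4: a cyclopropyl group, the methylene carbon C8 joined by a double bond, and the oxygen O7. N4 bears the formal positive charge and O7 the formal negative one. Beside it, `[CH2:1]=[C:5](C)CO` has a methyl group and a hydroxymethyl group on C5, and a double bond from C5 to the methylene carbon C1. Apart from its double bond, C1 carries hydrogen alone, and C8 does too. The hydroxyl group stands one carbon away from C5.

The step drawn here, read from left to right, is a 1,3-dipolar cycloaddition of a nitrone to an alkene.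

On the right stands `C[C@:5]1(CO)[CH2:1][CH2:8][N:4](C2CC2)[O:7]1`. Read off it, two bonds form: C8-C1 and O7-C5. C8-N4 drops to a single bond, and C1-C5 drops to a single bond. The drawn ring has five atoms: O7, N4, C8, C1 and C5. The cyclopropyl group stays on N4, and the methyl and hydroxymethyl groups stay on C5, which now holds four neighbours other than hydrogen. Neither N4 nor O7 carries a formal charge there. The transition state in question is endo, with methyl as the reference group.

That much the drawing grants; it says nothing on energies or distances. Fix the terms at once: here the level is B3LYP-D3(BJ)/def2-SVP in the gas phase, energies are told in electronic energy and a barrier is measured from the complex of the two partners, save where something else is named. Likewise, bond orders are Wiberg bond orders in the IAO basis.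

At a point on the climb, how far apart are C8 and C1, and O7 and C5, and what does that point cost? At 25% of the stretch of the path in which the bonds change, the electronic energy at B3LYP-D3(BJ)/def2-SVP in the gas phase is 12.8 kcal/mol above the complex of the two partners, with C8-C1 at 2.44 Å (bond order 0.16), O7-C5 at 2.42 Å (0.12).

Where does the transition state lie? The transition state is reached at 46% of the stretch of the path in which the bonds change.

And how high is it? The calculation gives a barrier of 16.7 kcal/mol above the complex of the two partners, in electronic energy at B3LYP-D3(BJ)/def2-SVP in the gas phase. Right beside it stands a barrier of 19.4 kcal/mol above the complex of the two partners, in electronic energy at ωB97M-V/def2-TZVP//B3LYP-D3(BJ)/def2-SVP in the gas phase.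

Is that transition state early or late, going by bond order? At the transition state the two forming bonds stand, on average, at 37% of their change in bond order; under 40% counts as early and over 60% as late, so it is early; the per cent of the stretch measures something else, the place on the way. The path has a single stage.

What do C8-C1 and O7-C5 show past the transition state? At 76% of the stretch of the path in which the bonds change, the electronic energy at B3LYP-D3(BJ)/def2-SVP in the gas phase is 2.4 kcal/mol above the complex of the two partners, with C8-C1 at 1.72 Å (bond order 0.86), O7-C5 at 1.93 Å (0.60).

The path goes on beyond the point at 76% of that stretch: the energy there is still 22.7 kcal/mol above the minimum at the product end of the path. Over the full path the calculation finds a reaction energy of -20.3 kcal/mol between the minima at the two ends of the path, in electronic energy at B3LYP-D3(BJ)/def2-SVP in the gas phase.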